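The drawing to work from is `COC(=O)c1ccc([SiH2:6][C:7](C)=[O:9])cc1>>COC(=O)c1ccc([SiH2:6][O:9][C:7]C)cc1`. Start with what sits on the reacting atoms on the left. Si6 carries two hydrogens and an aromatic ring, and its fourth bond goes to C7. C7 carries a methyl group and a double bond to O9, which makes C7 and O9 part of an acetyl group bound directly to silicon. The ring has a second substituent, a methyl ester, on the carbon para to the one holding Si6. That ester group is the only other functional group in the molecule, and it is drawn the same way on both sides.

As drawn, from left to right, this step is a 1,2-shift of silicon from carbon to oxygen in an acylsilane.

Now go through the drawing bond by bond, the way you would check any arrow-pushing scheme. Si6-O9 forms. Si6-C7 breaks. C7-O9 drops to a single bond. Those three changes all belong to the same step, and they involve just three atoms: Si6, C7 and O9.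

Counting neighbours at each of these atoms gives a useful check. Si6 has four neighbours on the left and four on the right. Its ring and its two hydrogens stay put, and the one partner that changes is C7, replaced by O9. O9 starts with a single neighbour, C7, and ends with two, C7 and Si6, so it sits between silicon and carbon in the product. C7 starts with three neighbours and ends with two, the methyl group and O9. That leaves C7 in the product with just two bonds drawn, which makes the product a carbene, with the oxygen on the carbene carbon carrying the silyl group. The methyl group stays on C7 throughout. No hydrogen moves anywhere in this step, and neither structure carries a formal charge.

So the whole silyl unit, with its ring, its ester and its two hydrogens, travels from C7 to the neighbouring O9. How far along the path from the acylsilane to the carbene does the saddle point lie, and where does that place this step among others of its class?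

Energies are electronic, at B3LYP-D3(BJ)/def2-SVP in the gas phase, counted from the minimum at the reactant end of the path; how far a bond has come means the share made of its change in Wiberg bond order between the path's two ends. The step has a barrier of 34.3 kcal/mol and a reaction energy of +32.1 kcal/mol. The saddle point in numbers: Si6-O9 1.81 Å (bond order 0.49) and Si6-C7 2.11 Å (bond order 0.40). 64%: so far, on the mean, the two forming and breaking bonds have come at the saddle point; over 50 steps of the class, computed alike, the median is 56%, and the middle eight tenths run from 50% to 62%: this step lies over the upper end of that span. Cut in two at their median reaction energy, +32.5 kcal/mol, these steps part so: the less uphill half has its saddle points at a median of 51%, the other half at 58%: in this class the bonds have come less far at the saddle points of the less uphill steps; this step is of the less uphill half. Beside two other classes computed alike, from the most downhill on, each with its median reaction energy and the median of how far the bonds have come at its saddle points: 31 steps of the kind a 1,3-dipolar cycloaddition of a nitrile ylide to an imine: -57.1 kcal/mol, 26%; 176 steps of the kind a 6 pi electrocyclic ring closure: -22.7 kcal/mol, 40%; this step's own class, 50 steps: +32.5 kcal/mol, 56%. Within 6 points of the median of this step's class: there lie eight of ten or more of its steps, and so much a next step of the class has to allow for; less far the less uphill that next step is. With the geometries unchanged, a better level, ωB97M-V/def2-TZVP, gives this step a barrier of 27.1 kcal/mol and a reaction energy of +26.0 kcal/mol. At ωB97M-V/def2-TZVP the median reaction energy for this step's class would be about +26 kcal/mol in place of +32.5 kcal/mol.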